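A first look at the structures takes in the step as drawn: `Fc1ccc([N:1]=[N+:5]=[N-:7])cc1.CCO[C:6]#[CH:3]>>CCO[c:6]1[n:7][n:5][n:1](-c2ccc(F)cc2)[cH:3]1`. The step drawn here, read from left to right, is a 1,3-dipolar cycloaddition of an azide to an alkyne. Partner A is `[N-:7]=[N+:5]=[N:1]c1ccc(F)cc1`, which bears N1, N5 and N7, and partner B is `[CH:3]#[C:6]OCC`, which bears C3 and C6. Partner A carries a chain of three nitrogens on a fluorophenyl ring, with the ring on N1. Partner B has an ethoxy group on C6 and a hydrogen on C3. Two bonds form, N1-C3 and N7-C6, and none is drawn as breaking. The product carries a five-membered ring of three nitrogens and two carbons.

The forecaster pictured both contacts closing in a single transition state. It reasoned that the barrier would come entirely from the distortion of both partners, since no bond would break. The forming orbital interactions should offset part of that cost. The ethoxy group should push electrons into the triple bond and should leave C3 as the nucleophilic end. C6 should carry the largest coefficient in the empty orbital. N7 was expected to be the electrophilic end of partner A. The fluorophenyl group was thought to lower the empty orbital of partner A slightly. The forecaster judged that pairing N7 with C6 would be electronically less well matched than the alternative. The barrier should therefore be higher than in the best thermal case of this class, though the ethoxy group should still help. The forecaster expected a clearly asynchronous transition state. N1-C3 should be the more advanced contact, where the substituted nitrogen would meet the terminal carbon. N7-C6 should trail at the oxygen-bearing carbon. The forecaster expected both bonds to stay far from their final lengths and both fragments to be already bent. The transition state should therefore be central between reactants and product.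

The calculation takes over from here. The setting, unless another is named: electronic energy, PBE0-D3(BJ)/def2-TZVP//B3LYP-D3(BJ)/def2-SVP, the gas phase, with a barrier measured from the complex of the two partners. The shapes of the saddle point come at a cost: 17.8 kcal/mol of electronic energy to distort partner A into its transition-state shape at B3LYP-D3(BJ)/def2-SVP in the gas phase. Next stands 11.0 kcal/mol of electronic energy to distort partner B into its transition-state shape at B3LYP-D3(BJ)/def2-SVP in the gas phase. Against these costs stands an electronic interaction energy of -13.3 kcal/mol between the two distorted partners at the transition state at B3LYP-D3(BJ)/def2-SVP in the gas phase. Alongside them comes a barrier that comes to 15.6 kcal/mol above the separated molecules, in electronic energy at B3LYP-D3(BJ)/def2-SVP in the gas phase. Last of the barriers comes a barrier that comes to 23.2 kcal/mol above the complex of the two partners, in electronic energy at PBE0-D3(BJ)/def2-TZVP//B3LYP-D3(BJ)/def2-SVP in the gas phase. The blind forecast of 22.0 kcal/mol for the barrier in electronic energy above the complex of the two partners at PBE0-D3(BJ)/def2-TZVP//B3LYP-D3(BJ)/def2-SVP in the gas phase turned out 1.2 kcal/mol too low, which counts as a hit.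

The geometry of the saddle point is the next question. The optimised structure has N1-C3 measuring 2.20 Å at the transition state. The forecast of 2.15 Å for N1-C3 turned out 0.05 Å too short, which counts as a hit. The other ring closure has N7-C6 measuring 2.27 Å. The forecast of 2.35 Å for N7-C6 turned out 0.08 Å too long, which counts as a hit. For scale, the finished ring has N1-C3 measuring 1.37 Å at the product end of the path and N7-C6 measuring 1.36 Å. For the step from end to end, the calculation gives a reaction energy of -78.0 kcal/mol between the minima at the two ends of the path, in electronic energy at PBE0-D3(BJ)/def2-TZVP//B3LYP-D3(BJ)/def2-SVP in the gas phase.

What remains is the position of the saddle point on the path. Charges are IAO charges and bond orders are Wiberg bond orders in the IAO basis, at B3LYP-D3(BJ)/def2-SVP. The two new contacts appear with a bond order of 0.26 for N1-C3 at the transition state and a bond order of 0.26 for N7-C6. For the azide chain and the triple bond, the same structure has a bond order of 2.12 for N5-N7 and a bond order of 2.41 for C3-C6. Along the path the bonds change in one stage, and along the path N1-C3 and N7-C6 change together. N1-C3 stands at 22% of its change in bond order at the transition state, and N7-C6 stands at 20% of its change in bond order. The transition state is less asynchronous than the forecaster expected. The two forming bonds have made 21% of their change in bond order on average. The blind forecast that the transition state would be central does not hold: the saddle point is early.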